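`C/[C:9](CC#N)=[S+:3]\[O-:5].COC(=O)[CH:7]=[CH2:8]`

Right, everyone: two bonds have to be made in this reaction, C9-C8 and O5-C7, and you can find both in the drawing: `C/[C:9](CC#N)=[S+:3]\[O-:5].COC(=O)[CH:7]=[CH2:8]>>COC(=O)[C@@H:7]1[O:5][S:3][C@:9](C)(CC#N)[CH2:8]1`. C9-S3 drops to a single bond. C8-C7 drops to a single bond as well. Does anything have to be broken right through? In the drawing, no atom parts from another: every bond of the two starting molecules is still there in the product.

What sits on these atoms? C9 carries a methyl group and a cyanomethyl group, and it is joined to S3, which carries O5. S3 bears the plus sign and O5 the minus sign. On the other molecule, C7 holds the ester group and C8 is the methylene end. And what do you get once both new bonds are in place? Count round the product with me: C7, O5, S3, C9, C8 and back to C7, a ring of five atoms. C7 keeps its ester group, and C9 keeps its methyl and cyanomethyl groups.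

As drawn, from left to right, this step is a 1,3-dipolar cycloaddition of a sulfine (a thiocarbonyl oxide) to an alkene.

Now we walk the path from the reactant end toward the product end, and you ask the questions as we go. Here is our bookkeeping. The level is B3LYP-D3(BJ)/def2-SVP in the gas phase and the energies are given in electronic energy, unless something else is named; a barrier is counted from the complex of the two partners. Bond orders are Wiberg bond orders in the IAO basis and charges are IAO charges.

Where does the transition state lie? The transition state lies at 41% of the stretch of the path in which the bonds change, and judged by how far the bond changes have come, the transition state is early. Keep your eye on C9 and C8, and on O5 and C7, at that spot: 41% into the stretch of the path in which the bonds change, the electronic energy at B3LYP-D3(BJ)/def2-SVP in the gas phase stands at 18.4 kcal/mol above the complex of the two partners; C9-C8 is 2.09 Å long (bond order 0.46), O5-C7 is 2.34 Å long (0.24).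

How high is the barrier? The calculation gives a barrier in electronic energy above the complex of the two partners at B3LYP-D3(BJ)/def2-SVP in the gas phase that comes to 18.4 kcal/mol. Right beside it stands a barrier in electronic energy above the complex of the two partners at ωB97M-V/def2-TZVP//B3LYP-D3(BJ)/def2-SVP in the gas phase that comes to 25.3 kcal/mol.

Do the two new bonds change together, or one after the other? Along the path O5-C7 lags behind C9-C8. Now each of them by its own mark: C9-C8 reaches half of its change at 43% of the stretch of the path in which the bonds change, and O5-C7 reaches half of its change at 65% of that stretch.

How many stages does the path have? The path has a single stage.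

Turn once more to C9-C8 and O5-C7: 100% into the stretch of the path in which the bonds change, the electronic energy at B3LYP-D3(BJ)/def2-SVP in the gas phase stands at 18.9 kcal/mol below the complex of the two partners; C9-C8 is 1.56 Å long (bond order 0.97), O5-C7 is 1.55 Å long (0.87). Mind you: the point at 100% of that stretch is not the path's end: its energy stands 10.0 kcal/mol above the minimum at the product end of the path. The step as a whole has a reaction energy of -28.9 kcal/mol in electronic energy between the minima at the two ends of the path at B3LYP-D3(BJ)/def2-SVP in the gas phase. Oxidised sulfur needs a larger basis than def2-SVP. With the geometries unchanged, a better level, ωB97M-V/def2-TZVP, gives this step a reaction energy of -26.0 kcal/mol.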